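`CCC[C:6](=[O:2])[N-:5][N+:3]#[C:7]c1ccccc1`

Notes to self, this one step. Reading the reactant as drawn: a propyl chain sits on the carbonyl carbon C6, a phenyl group sits on C7, and two nitrogens, N5 and N3, link those two carbons. The reaction as drawn: `CCC[C:6](=[O:2])[N-:5][N+:3]#[C:7]c1ccccc1>>CCC[c:6]1[o:2][c:7](-c2ccccc2)[n:3][n:5]1`. The step drawn here, read from left to right, is a ring closure of an N-acyl nitrile imine to a 1,3,4-oxadiazole.

Go along the reactant atom by atom. C6 carries the propyl chain, a double bond to O2 and a single bond to N5. N5 carries the formal negative charge and has two neighbours, C6 and N3. N3 carries the formal positive charge and is tied to C7 by a triple bond. C7 has two neighbours, N3 and a carbon of the phenyl group. O2 has C6 as its sole neighbour. Neither O2 nor C7 carries a hydrogen. The atoms O2, C6, N5, N3 and C7 make an open chain with O2 at one end and C7 at the other. The whole change happens inside this one molecule, and reactant and product have the same atoms.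

One bond forms: C7-O2, joining the two ends of that chain. No bond breaks in this step. Three bonds change order. C6-O2 drops to a single bond. N5-C6 rises to a double bond. C7-N3 goes from the triple bond of the reactant to a double bond.

The product is neutral as drawn, with a new five-membered ring of one oxygen, two nitrogens and two carbons. The ring oxygen is O2, bonded to both C6 and C7, and those two ring carbons keep the propyl chain and the phenyl group.

On geometries from B3LYP-D3(BJ)/def2-SVP throughout: electronic energies in the gas phase, with barriers from the reactant at its lowest located minimum. 8.2 kcal/mol at B3LYP/def2-SVP, 6.8 kcal/mol at B3LYP-D3(BJ)/def2-SVP: this step's barrier moves by -1.4 kcal/mol between the two. Eight of ten of the 97 steps of its class computed alike show a move between -1.2 kcal/mol and -0.8 kcal/mol, with a median of -1.1 kcal/mol: this step lies under the lower end of that span. A next step of this class computed alike: its barrier at B3LYP/def2-SVP plus the class's median, give or take 0.3 kcal/mol, is what to expect at B3LYP-D3(BJ)/def2-SVP: it held in eight of ten or more of these steps. For this step too the sum came within the allowance: 7.1 kcal/mol, 0.3 kcal/mol from its barrier at B3LYP-D3(BJ)/def2-SVP; that allowance is the span's longer side: a step can lie beyond the nearer end of the span and within the allowance; taken as it is, the barrier at B3LYP/def2-SVP misses that at B3LYP-D3(BJ)/def2-SVP by 1.4 kcal/mol; this step is itself among the 97 steps counted.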